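Student: How high is the barrier for opening this five-membered ring, and how stretched is the breaking bond at the top?

Tutor: Let me start with what a forecaster made of it, seeing only the drawings. The forecaster thought first of the ring as an uncomfortable home for its cumulated nitrogen-carbon unit, and it reasoned that the reactant should therefore sit high in energy. Here is the starting ring, `C[N:2]1[C-:7]=[N+:3]=[CH:5][CH:6]1N`, and here is the open chain it becomes, `C[N:2]=[C:7]=[N:3]/[CH:5]=[CH:6]\N`. In the drawing C7 carries a formal negative charge and N3 a formal positive one. The methyl group stands on N2 and the amino group on C6. Only one bond is cut as drawn. C6-N2 breaks, and the five reacting atoms are the five atoms of the ring itself. The open chain carries no formal charges.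

The forecaster pictured a cyclic shift of electron pairs around the ring, and it expected the open chain to be the more comfortable partner. The forecaster argued that the amino group on C6 would help as the bond stretched, and it thought that this help would flatten the climb. The forecaster concluded that the transition state should come early, with the breaking bond expected to be stretched only a short way past its normal length. The forecaster guessed a barrier below what a neutral ring fragmentation would need.

Now to the calculation, beginning with geometry. At the start, the calculation gives C6-N2 measuring 1.48 Å at the reactant end of the path. At the saddle point it gives C6-N2 measuring 2.16 Å at the transition state. A length alone leaves open how much bonding remains, and for that we need a convention: by bond order is meant the Wiberg bond order in the IAO basis, by charge the IAO charge, at B3LYP-D3(BJ)/def2-SVP. With it, the calculation finds a bond order of 0.37 for C6-N2 at the transition state, and C6-N2 has made 61% of its change in bond order. The other ring bonds can be read at the same point: the calculation gives a bond order of 1.81 for N2-C7, a bond order of 1.29 for N3-C7 and a bond order of 1.17 for C5-C6. For the remaining ring bond it gives a bond order of 1.66 for C5-N3. As for the course of the path, the path runs in one stage.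

The forecaster also spoke of C6 and charge, so look at the two atoms of the breaking bond. The calculation starts with N2 with a charge of -0.10 e at the reactant end of the path and C6 with a charge of 0.03 e. At the top it has N2 with a charge of -0.21 e at the transition state and C6 with a charge of -0.03 e.

That brings us to your question about height, and energies need their convention too: barriers are counted from the minimum at the reactant end of the path; unless something else is named they are given in electronic energy, in the gas phase, at ωB97M-V/def2-TZVP//B3LYP-D3(BJ)/def2-SVP. For the climb the calculation gives a barrier of 36.7 kcal/mol in electronic energy above the minimum at the reactant end of the path at ωB97M-V/def2-TZVP//B3LYP-D3(BJ)/def2-SVP in the gas phase. For the whole step it gives a reaction energy of -24.5 kcal/mol in electronic energy between the minima at the two ends of the path at ωB97M-V/def2-TZVP//B3LYP-D3(BJ)/def2-SVP in the gas phase.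

Now the verdicts, item by item. On the height: the blind forecast of 17.0 kcal/mol for the barrier in electronic energy above the minimum at the reactant end of the path at ωB97M-V/def2-TZVP//B3LYP-D3(BJ)/def2-SVP in the gas phase came out 19.7 kcal/mol too low. On where the saddle point lies along the path: the blind forecast that the transition state would be early does not hold: this is a late transition state. On the breaking bond: the blind forecast of 1.95 Å for C6-N2 at the transition state came out 0.21 Å too short.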